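A: The forecaster thought at once of the two ends of the bridge, and it expected them to differ. Here is the step as drawn: `COC(=O)[C@]1(NC(C)=O)C[C@@H:4]2[CH:9]=[N:2][C@H:5]1[N:6]=[N:1]2>>COC(=O)[C@]1(NC(C)=O)C[CH:4]=[CH:9][N:2]=[CH:5]1.[N:1]#[N:6]`. The step drawn here, read from left to right, is a retro-Diels-Alder loss of dinitrogen from the bridged adduct of an azine and an alkene or allene.

B: Walk me round the skeleton before we talk about ends. What does the drawing hold?

A: One six-membered ring holds a quaternary carbon with the ester group and the acetamido group, and a methylene next to it. Going on from the methylene, the ring runs through C4, C9, N2 and C5, and back to the quaternary carbon. C9 and N2 share a double bond. N1 and N6 share another double bond, and these two atoms span the ring: N1 sits on C4 and N6 sits on C5.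

B: Which bonds have to change to reach the products?

A: C4-N1 and N6-C5 break, and N1 and N6 depart as dinitrogen, with N1-N6 rising to a triple bond. In the ring that stays, C4-C9 rises to a double bond, C5-N2 rises to a double bond, and N2-C9 drops to a single bond.

B: Does the quaternary carbon take part?

A: Its bonds stay as drawn on both sides, and the ester group and the acetamido group stay on it.

B: Then where was the difference between the two ends supposed to lie?

A: The forecaster reasoned that the lone pair on N2 could push into the vacancy left as N6-C5 stretched. It expected that bond to lengthen furthest. It thought C4 had no such help, and it expected C4-N1 to stay behind.

B: And the height of the climb, going by the structures alone?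

A: The forecaster reasoned that the quaternary carbon would interrupt conjugation in the product ring. It expected a barrier above those of extrusions that reach a fully conjugated ring, even with dinitrogen as a strong driving force. It judged a bridged skeleton of this kind fairly robust, and it thought the imine would offset that only in part.

B: What look did it give the transition state?

A: The forecaster pictured both bonds as stretched. It reasoned that N1-N6 would still be short of tightening and that the ring would still be puckered, and it concluded that the transition state would be central.

B: Let us go to the calculation, with the two breaking bonds at the start of the path. What are they there?

A: The optimised structure has C4-N1 at 1.51 Å at the reactant end of the path and N6-C5 at 1.51 Å.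

B: Take the carbon on the plain side at the transition state.

A: There the calculation has C4-N1 at 1.83 Å at the transition state. The forecast of 2.05 Å for C4-N1 was 0.22 Å too long.

B: Now the carbon between the two nitrogens.

A: Its bond stands with N6-C5 at 1.82 Å. The forecast of 2.25 Å for N6-C5 was 0.43 Å too long.

B: Lengths are one measure. What do the electrons say?

A: For this part, bond orders are Wiberg bond orders in the IAO basis and charges are IAO charges, at B3LYP-D3(BJ)/def2-SVP. The bond order of C4-N1 at the transition state, 0.58, and that of N6-C5, 0.58, are about the same.

B: And the bonds that stay?

A: The ring carries a bond order of 1.24 for C4-C9 at the transition state, a bond order of 1.28 for C5-N2 and a bond order of 1.58 for N2-C9. Between the two departing atoms stands a bond order of 2.33 for N1-N6.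

B: How far along the way are the breaking bonds, then?

A: C4-N1 has covered 39% of the way to its product bond order, and N6-C5 has covered 38% of the way to its product bond order. On average the two breaking bonds stand at 38% of their change in bond order. Over the whole route, along the path C4-N1 and N6-C5 change together, and along the path the bonds change in one stage. The blind forecast that the transition state would be central does not hold: this is an early transition state.

B: That leaves the energy. What is the reference for it?

A: The setting, unless another is named: electronic energy, ωB97M-V/def2-TZVP//B3LYP-D3(BJ)/def2-SVP, the gas phase, with a barrier measured from the minimum at the reactant end of the path.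

B: Where do dinitrogen and the new ring end up?

A: The whole step comes with a reaction energy of -33.2 kcal/mol in electronic energy between the minima at the two ends of the path at ωB97M-V/def2-TZVP//B3LYP-D3(BJ)/def2-SVP in the gas phase.

B: And the climb to the transition state?

A: For that climb the calculation finds a barrier of 10.9 kcal/mol in electronic energy above the minimum at the reactant end of the path at ωB97M-V/def2-TZVP//B3LYP-D3(BJ)/def2-SVP in the gas phase. The blind forecast of 30.0 kcal/mol for the barrier in electronic energy above the minimum at the reactant end of the path at ωB97M-V/def2-TZVP//B3LYP-D3(BJ)/def2-SVP in the gas phase was 19.1 kcal/mol too high.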